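In `C1(c2ccccc2N([C@@](C(N(C)C)=O)(C)N1)[C:3]([O:8][C:5]([CH3:2])(C)C)=[O:9])=O>>CN(C([C@]1(N(c2c(C(N1)=O)cccc2)[C:3](=[O:8])[OH:9])C)=O)C.C[C:5](=[CH2:2])C` the bond O9-H2 forms, while O8-C5 and C2-H2 break. As drawn, the step is a loss of isobutene from a tert-butyl carbamate. The drawing shows other changes as well: C3-O9 becomes single, C3-O8 becomes a double bond and C5-C2 turns into a double bond.

Which groups sit on the reacting atoms? C5 is bonded to O8, to C2 and to two methyl groups, and C2 is itself a methyl carbon that bears H2. C3 is a carbonyl carbon: it bears O9 and O8 and is bonded to a ring nitrogen. The ring holding that nitrogen has six members and is fused to a benzene ring. The ring carbon next to that nitrogen carries a methyl group and the dimethylamide group. In the products O9 bears the former H2, C3 has a double bond to O8, and C5 and C2 belong to isobutene.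

How long are these bonds on the two sides of the step? The reactant has O8-C5 measuring 1.47 Å at the reactant end and C2-H2 measuring 1.09 Å at the start of the path. The product has O9-H2 of length 0.98 Å in the path's last minimum.

And at the transition state, the picture between those two, how long are the forming and breaking bonds? The optimised structure has lengths of 1.43 Å for O9-H2 and 2.27 Å for O8-C5 and 1.24 Å for C2-H2 in the transition structure.

The next question concerns the bonding, and GFN2-xTB supplied the Wiberg bond orders. What are the bond orders at the saddle point? Among the bonds that form or break, the computation finds an O9-H2 bond order of 0.26 at the transition state, an O8-C5 bond order of 0.15 and a C2-H2 bond order of 0.55. Among the bonds whose order changes in the drawing, it has a C3-O9 bond order of 1.38, a C3-O8 bond order of 1.46 and a C5-C2 bond order of 1.37.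

How high is the climb to that structure? Behind both geometries and energies stands a neural network potential, OrbMol v2. The potential approximates ωB97M-V/def2-TZVPD. Electronic energies were corrected by a small network taught on related steps at the potential's target DFT level. Throughout, gas-phase electronic energy is meant, counted from the minimum on the reactant side. The computation gives an activation barrier of 37.4 kcal/mol. The barrier is that of one starting conformer.

And where does the step finish? It comes with a 10.8 kcal/mol reaction energy from one end of the path to the other, where the products remain together as one complex. The electronic energies include no zero-point energy, while a hydrogen moves in this step.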